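`Fc1c(F)c(F)c([C:1](=[CH2:6])[N-:9][N+:4]#[C:8]c2ccccc2)c(F)c1F`

Which bonds must be made and which broken among the labelled atoms C1, C6, C8, N4 and N9 when you read this reaction: `Fc1c(F)c(F)c([C:1](=[CH2:6])[N-:9][N+:4]#[C:8]c2ccccc2)c(F)c1F>>Fc1c(F)c(F)c([C:1]2=[N:9][N:4]=[C:8](c3ccccc3)[CH2:6]2)c(F)c1F`? As drawn, from left to right, this step is a 1,5-electrocyclisation of an N-vinyl nitrile imine.

What do you have on the left? You have an open chain that carries two formal charges: N9 is negative and N4 is positive. Read along it from C6 through C1, N9 and N4 to C8, and you meet five atoms, with C6 and C8 at the two ends. C6 is a methylene end, doubly bonded to C1, and N4 is triply bonded to C8.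

What do you have on the right? You have a neutral molecule built round a five-membered ring. Its ring atoms, in order, are C1, N9, N4, C8 and C6.

What is new on the product side? C8-C6 forms, and this new bond joins the two ends of the chain. And what is gone? You can look for a pair of atoms bonded on the left and apart on the right, and you will find none. What you find are changes of bond order. C1-C6 drops to a single bond. N9-C1 rises to a double bond. C8-N4, triple on the left, is a double bond on the right.

What sits at the reacting atoms? C1 carries a pentafluorophenyl ring, and C8 carries a plain phenyl ring. C6 carries two hydrogens, and in the product it is the methylene group of the ring. Neither N9 nor N4 carries a hydrogen or any other group.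

The geometries come from B3LYP-D3(BJ)/def2-SVP and stay the same at both levels; reaction energies are differences between the reactant and the product, each at its lowest located minimum; the energies are electronic, in the gas phase. The reaction energy of this step is -39.1 kcal/mol at B3LYP/def2-SVP, -41.1 kcal/mol at B3LYP-D3(BJ)/def2-SVP: a shift of -2.0 kcal/mol. Over 133 counted steps of this class, the shift has a median of -1.5 kcal/mol, eight of ten from -2.1 kcal/mol to -0.7 kcal/mol; this step is among those counted and lies inside that span. For a further step of this class, its reaction energy at B3LYP/def2-SVP less 1.5 kcal/mol stands for the one at B3LYP-D3(BJ)/def2-SVP, give or take 0.8 kcal/mol, that span's farthest reach from its median; such a margin covers the move from one level to the other and says nothing of the error left at the second. Worked on this step, -39.1 kcal/mol less 1.5 kcal/mol makes -40.6 kcal/mol; the value computed at B3LYP-D3(BJ)/def2-SVP is -41.1 kcal/mol; 0.5 kcal/mol apart, inside the margin. B3LYP-D3(BJ)/def2-SVP puts this step's reaction energy too high: on the same geometries ωB97M-V/def2-TZVP gives -50.0 kcal/mol.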